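In `C[CH:1](C)[N:9]=[C:2]=O>>C[C:1](C)=[N:9][CH:2]=O` one bond has to be made and one has to be broken. C2-H1 forms. C1-H1 breaks. What is called its class here: steps of two public data sets, computed anew, whose bonds form, break and change in order between the same elements and in the same pattern as this one's.

The molecule on the left is isopropyl isocyanate, an open chain with a branch at one end. C1 is the middle carbon of the isopropyl group: it carries two methyl groups, the hydrogen H1 and the nitrogen N9, each joined to it by a single bond. N9 has two neighbours and carries no hydrogen: C1 on one side by a single bond, C2 on the other by a double bond. C2 is the carbon of the isocyanate group, with a double bond to N9, a double bond to oxygen, and no hydrogen of its own. The oxygen is bonded to C2 alone, and the bond between them is drawn double on both sides of the arrow. No atom carries a formal charge on either side. Both sides hold the same atoms, so this is an isomerisation of one molecule, with no partner and no second reagent.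

H1 passes from C1 to C2, and N9 lies between those two carbons. At the saddle point the reacting atoms C1, N9, C2 and H1 form a ring of four atoms. In the same step, C1-N9 rises to a double bond and N9-C2 drops to a single bond. The product is an imine of acetone with a formyl group on nitrogen: C1 now bears its two methyl groups and the double bond to N9, and C2 bears the former H1 and the oxygen.

Geometries from B3LYP-D3(BJ)/def2-SVP; on them electronic energies in the gas phase, barriers from the minimum at the reactant end of the path. Between B3LYP/def2-SVP and B3LYP-D3(BJ)/def2-SVP this step's barrier moves by -0.2 kcal/mol: from 78.4 kcal/mol to 78.2 kcal/mol. Eight of ten of the 44 steps of its class computed alike show a move between -0.9 kcal/mol and 0.0 kcal/mol, with a median of -0.2 kcal/mol: this step lies inside that span. The class's median move, -0.2 kcal/mol, is small: what counts on a next step of this class computed alike is the allowance: the barrier at B3LYP/def2-SVP with the median added came within 0.7 kcal/mol of the barrier at B3LYP-D3(BJ)/def2-SVP in eight of ten or more of these steps. For this step too the sum came within the allowance: 78.2 kcal/mol, 0.0 kcal/mol from its barrier at B3LYP-D3(BJ)/def2-SVP; taken as it is, the barrier at B3LYP/def2-SVP misses that at B3LYP-D3(BJ)/def2-SVP by 0.2 kcal/mol; this step is one of the 44 steps counted.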